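`[N-:8]=[N+:1]=[N-:6].N#Cc1c(F)c(F)c(F)c(F)[c:4]1[F:2]`

The ring carbon C4 of `N#Cc1c(F)c(F)c(F)c(F)[c:4]1[F:2]` carries the fluorine F2 and stands next to the carbon that bears the cyano group; its other ring neighbour carries a fluorine too. The partner `[N-:8]=[N+:1]=[N-:6]` is a chain of three nitrogen atoms with a formal negative charge on each end, N8 and N6. In the step N8-C4 forms and C4-F2 breaks, which gives `N#Cc1c(F)c(F)c(F)c(F)c1N=[N+]=[N-]` and `[F-]`.

How high is the saddle point of this exchange, and does the answer depend on the kind of energy and on the starting point of the count?

A convention comes before any value: the level is ωB97M-V/def2-TZVP//B3LYP-D3(BJ)/ma-def2-SVP (no p functions on hydrogen) in a conductor-like polarizable continuum model of dimethyl sulfoxide and the energies are given in electronic energy, unless something else is named; a barrier is counted from the separated molecules; the geometries were optimised in that medium too. In that convention the calculation gives a 13.0 kcal/mol barrier in electronic energy above the separated molecules at ωB97M-V/def2-TZVP//B3LYP-D3(BJ)/ma-def2-SVP (no p functions on hydrogen) in a conductor-like polarizable continuum model of dimethyl sulfoxide.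

What does zero-point energy do to it? With that term included, the saddle point stands as a 12.6 kcal/mol barrier in electronic energy with zero-point energy above the separated molecules at ωB97M-V/def2-TZVP//B3LYP-D3(BJ)/ma-def2-SVP (no p functions on hydrogen) in a conductor-like polarizable continuum model of dimethyl sulfoxide. The thermal terms then lead to a 12.4 kcal/mol barrier in enthalpy above the separated molecules at ωB97M-V/def2-TZVP//B3LYP-D3(BJ)/ma-def2-SVP (no p functions on hydrogen) in a conductor-like polarizable continuum model of dimethyl sulfoxide.

What comes with the step to free energy? The computed value is a 21.8 kcal/mol barrier in free energy (harmonic, 1 atm) above the separated molecules at ωB97M-V/def2-TZVP//B3LYP-D3(BJ)/ma-def2-SVP (no p functions on hydrogen) in a conductor-like polarizable continuum model of dimethyl sulfoxide. As for the size of this step on the geometry level, going from electronic energy to free energy (harmonic, 1 atm) at B3LYP-D3(BJ)/ma-def2-SVP (no p functions on hydrogen) in a conductor-like polarizable continuum model of dimethyl sulfoxide raises the barrier, counted from the separated molecules, by 8.8 kcal/mol.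

How are soft vibrations handled? In the treatment after Grimme the entropy of every vibration lies between that of a harmonic oscillator and that of a free rotor, closer to the rotor the softer the vibration is, while zero-point energy and enthalpy remain harmonic. With it the climb comes out as a 22.6 kcal/mol barrier in free energy (low modes after Grimme, 1 atm) above the separated molecules at ωB97M-V/def2-TZVP//B3LYP-D3(BJ)/ma-def2-SVP (no p functions on hydrogen) in a conductor-like polarizable continuum model of dimethyl sulfoxide.

And the standard state? The harmonic count then yields a 19.9 kcal/mol barrier in free energy (harmonic, 1 M) above the separated molecules at ωB97M-V/def2-TZVP//B3LYP-D3(BJ)/ma-def2-SVP (no p functions on hydrogen) in a conductor-like polarizable continuum model of dimethyl sulfoxide, and the count after Grimme yields a 20.7 kcal/mol barrier in free energy (low modes after Grimme, 1 M) above the separated molecules at ωB97M-V/def2-TZVP//B3LYP-D3(BJ)/ma-def2-SVP (no p functions on hydrogen) in a conductor-like polarizable continuum model of dimethyl sulfoxide.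

From where else can the count start? The two partners form a complex, and from there the same saddle point is a 17.5 kcal/mol barrier in electronic energy above the complex of the two partners at ωB97M-V/def2-TZVP//B3LYP-D3(BJ)/ma-def2-SVP (no p functions on hydrogen) in a conductor-like polarizable continuum model of dimethyl sulfoxide. In free energy the optimised complex leaves a 19.5 kcal/mol barrier in free energy (harmonic, 1 atm) above the complex of the two partners at ωB97M-V/def2-TZVP//B3LYP-D3(BJ)/ma-def2-SVP (no p functions on hydrogen) in a conductor-like polarizable continuum model of dimethyl sulfoxide.

How far apart do the two zeros lie on the geometry level? There, counted from the complex of the two partners the barrier in electronic energy at B3LYP-D3(BJ)/ma-def2-SVP (no p functions on hydrogen) in a conductor-like polarizable continuum model of dimethyl sulfoxide is 4.0 kcal/mol higher than counted from the separated molecules. One caution: in a basis of this size each partner borrows the other's basis functions once the two are close, which lowers the complex and the transition state by a few kcal/mol against the separated molecules (basis-set superposition).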